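Let us start with what is drawn on the board, `C/[CH:6]=[CH:3]/[CH2:9][O:2]/[CH:5]=[CH:4]\OC(F)(F)F`. C6 carries a methyl group and is doubly bonded to C3. C3 is joined to the methylene carbon C9, and C9 hangs on the ether oxygen O2. On the other side of O2 stands C5, doubly bonded to C4, and C4 bears the trifluoromethoxy group. So we have two double bonds held apart by a carbon-oxygen link, with C4 and C6 as the open ends.

We go through the bonds on the way to `C[C@H:6]([CH:3]=[CH2:9])[C@@H:4](OC(F)(F)F)[CH:5]=[O:2]`. C4-C6 forms. O2-C9 breaks. C5-O2 rises to a double bond, which gives the aldehyde, and C9-C3 rises to a double bond, which gives the vinyl group. C4-C5 drops to a single bond, and C3-C6 drops to a single bond. C4 and C6 both end up as stereocentres, one with the trifluoromethoxy group, the other with the methyl group. At the saddle point the reacting atoms form a ring of six atoms, and its shape is a chair. The geometries of the saddle point and of the minima on both sides come from B3LYP-D3(BJ)/def2-SVP.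

Now the questions we want to put. How high is the barrier, and how does that number differ when we keep these structures and go to another level? Before any energy we fix our convention: unless something else is named, an energy here is an electronic energy at B3LYP-D3(BJ)/def2-SVP in the gas phase, and a barrier is counted from the reactant at its lowest located minimum.

We take the shifts one level at a time. Starting with the level that shares the geometry's basis set, in electronic energy in the gas phase, the change from B3LYP-D3(BJ)/def2-SVP to PBE0-D3(BJ)/def2-SVP//B3LYP-D3(BJ)/def2-SVP raises the barrier, counted from the reactant at its lowest located minimum, by 3.5 kcal/mol. Next on our list, in electronic energy in the gas phase, the change from B3LYP-D3(BJ)/def2-SVP to M06-2X/def2-TZVP//B3LYP-D3(BJ)/def2-SVP raises the barrier, counted from the reactant at its lowest located minimum, by 7.0 kcal/mol. With the same basis set as that one, in electronic energy in the gas phase, the change from B3LYP-D3(BJ)/def2-SVP to ωB97M-V/def2-TZVP//B3LYP-D3(BJ)/def2-SVP raises the barrier, counted from the reactant at its lowest located minimum, by 5.8 kcal/mol. And for the remaining level, in electronic energy in the gas phase, the change from B3LYP-D3(BJ)/def2-SVP to ωB97X-D/6-311+G(d,p)//B3LYP-D3(BJ)/def2-SVP raises the barrier, counted from the reactant at its lowest located minimum, by 5.6 kcal/mol.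

Then what do the barriers themselves look like, side by side? In the calculation, keeping the structures of the saddle point and of the minima on both sides as B3LYP-D3(BJ)/def2-SVP gave them, the barrier in electronic energy above the reactant at its lowest located minimum in the gas phase is 26.2 kcal/mol at B3LYP-D3(BJ)/def2-SVP, 33.2 kcal/mol at M06-2X/def2-TZVP, 29.7 kcal/mol at PBE0-D3(BJ)/def2-SVP, 32.0 kcal/mol at ωB97M-V/def2-TZVP and 31.9 kcal/mol at ωB97X-D/6-311+G(d,p).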